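Start with what sits around the reacting atoms in the reaction as drawn: `COc1cccc(/[C:4](=[N:1]\C)[O:7][C:3](C)=O)c1>>COc1cccc([C:4]([N:1](C)[C:3](C)=O)=[O:7])c1`. C4 carries a phenyl ring with a methoxy group, N1 carries a methyl group, and O7 links C4 to C3, the carbonyl carbon of an acetyl group. What has to change? N1-C3 forms and O7-C3 breaks, while C4-O7 rises to a double bond and C4-N1 drops to a single bond. The step drawn here, read from left to right, is a Mumm rearrangement.

What would you expect from the structures alone? The forecaster pictured C3 bound to N1 and O7 at once in a small ring. It reasoned that C3 must go from trigonal toward tetrahedral and back, so the climb should cost more than a simple conformational change. It reasoned that a concerted, unimolecular step should stay short of the extreme. The forecaster judged the methoxy group a spectator. For the energy of the whole step, the forecaster reasoned that an imidate ester should lie clearly above an imide. It thought the benzoyl carbonyl would gain strong amide-type stabilisation from N1. It expected competition for the nitrogen lone pair to weaken the acetyl group's stabilisation somewhat.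

How high is the barrier, then? What follows is electronic energy at ωB97M-V/def2-TZVP on geometries from B3LYP-D3(BJ)/def2-SVP in the gas phase wherever nothing else is named, with each barrier counted from the reactant at its lowest located minimum. The calculation finds a barrier of 19.1 kcal/mol in electronic energy above the reactant at its lowest located minimum at ωB97M-V/def2-TZVP//B3LYP-D3(BJ)/def2-SVP in the gas phase. The blind forecast of 28.0 kcal/mol for the barrier in electronic energy above the reactant at its lowest located minimum at ωB97M-V/def2-TZVP//B3LYP-D3(BJ)/def2-SVP in the gas phase was 8.9 kcal/mol too high.

Now walk through the kinds of energy, starting from that bare electronic value. Next comes a barrier of 18.4 kcal/mol in electronic energy with zero-point energy above the reactant at its lowest located minimum at ωB97M-V/def2-TZVP//B3LYP-D3(BJ)/def2-SVP in the gas phase. Then you reach a barrier of 18.0 kcal/mol in enthalpy above the reactant at its lowest located minimum at ωB97M-V/def2-TZVP//B3LYP-D3(BJ)/def2-SVP in the gas phase. The free energy of activation is the difference in free energy between the saddle point and the reactant, the quantity a rate constant depends on. In the harmonic treatment, you have a barrier of 19.7 kcal/mol in free energy (harmonic, 1 atm) above the reactant at its lowest located minimum at ωB97M-V/def2-TZVP//B3LYP-D3(BJ)/def2-SVP in the gas phase. Turn to the low modes and you read a barrier of 19.1 kcal/mol in free energy (low modes after Grimme, 1 atm) above the reactant at its lowest located minimum at ωB97M-V/def2-TZVP//B3LYP-D3(BJ)/def2-SVP in the gas phase. What does the standard state do? You find a barrier of 19.7 kcal/mol in free energy (harmonic, 1 M) above the reactant at its lowest located minimum at ωB97M-V/def2-TZVP//B3LYP-D3(BJ)/def2-SVP in the gas phase. Beside it stands a barrier of 19.1 kcal/mol in free energy (low modes after Grimme, 1 M) above the reactant at its lowest located minimum at ωB97M-V/def2-TZVP//B3LYP-D3(BJ)/def2-SVP in the gas phase.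

From where do you count? Everything so far starts at the reactant's lowest minimum. The minimum at the reactant end of the path is a starting point of its own, and from it you get a barrier of 16.5 kcal/mol in electronic energy above the minimum at the reactant end of the path at ωB97M-V/def2-TZVP//B3LYP-D3(BJ)/def2-SVP in the gas phase.

Where does the step lead? The path ends with a reaction energy in electronic energy between the minima at the two ends of the path at ωB97M-V/def2-TZVP//B3LYP-D3(BJ)/def2-SVP in the gas phase that comes to -19.1 kcal/mol. You also have a reaction energy in electronic energy between the minima at the two ends of the path at B3LYP-D3(BJ)/def2-SVP in the gas phase that comes to -20.6 kcal/mol. The step also shows a reaction energy in electronic energy between the separate, relaxed molecules of the two sides at ωB97M-V/def2-TZVP//B3LYP-D3(BJ)/def2-SVP in the gas phase that comes to -16.5 kcal/mol. The blind forecast of -15.0 kcal/mol for the reaction energy in electronic energy between the separate, relaxed molecules of the two sides at ωB97M-V/def2-TZVP//B3LYP-D3(BJ)/def2-SVP in the gas phase was 1.5 kcal/mol too high, which counts as a hit.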